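For the 3-fluorophenyl member, `C[N+:3]([B-:5](F)(F)[CH2:4][C:6](c1cccc(F)c1)=[CH2:8])=[CH2:9]>>C[N:3]([B:5](F)F)[CH2:9][CH2:8][C:6](c1cccc(F)c1)=[CH2:4]`; for the 2-furyl member, `C[N+:3]([B-:5](F)(F)[CH2:4][C:6](c1ccco1)=[CH2:8])=[CH2:9]>>C[N:3]([B:5](F)F)[CH2:9][CH2:8][C:6](c1ccco1)=[CH2:4]`.

Read from left to right, both reactions drawn here are of one class: each is a transfer of the allyl group from boron to the imine carbon within the adduct of an allylborane with an imine, over a ring of six, giving an aminoborane.

The two structures differ at a single position, C6: the 3-fluorophenyl member has a 3-fluorophenyl group there, the 2-furyl member a 2-furyl group. C6 is a reacting atom, the middle carbon of the allyl unit C4, C6 and C8, and each group is attached directly to it. The fluorine of the 3-fluorophenyl group stands meta to the ring carbon bonded to C6; the 2-furyl group is a five-membered ring whose oxygen is bonded to the ring carbon attached to C6. Everything else is the same in both reactants. N3 carries a methyl group and a formal positive charge, is double-bonded to the methylene carbon C9 and is bonded to B5. B5 carries two fluorines and a formal negative charge, and its remaining bond goes to the methylene carbon C4. C4 is bonded to C6, and C6 is double-bonded to the terminal methylene carbon C8. In both reactions C8-C9 forms and C4-B5 breaks. In the same step, C6-C4 rises to a double bond, C8-C6 drops to a single bond and N3-C9 drops to a single bond. C4, B5, N3, C9, C8 and C6 make up the ring of reacting atoms, a chair at the transition state. Each product has an uncharged N3 bearing the methyl group, the boron B5 with its two fluorines, and the chain through C9 and C8 to C6, which keeps its group and is double-bonded to C4, a terminal methylene carbon.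

For either member a barrier is the height above the reactant at its lowest located minimum; a gap is called only where it is larger than 1.0 kcal/mol; electronic energy and the gas phase apply to every barrier here; each structure is the one optimised at B3LYP-D3(BJ)/def2-SVP, whatever the level of its energy. The 3-fluorophenyl member comes to a barrier of 4.1 kcal/mol at B3LYP-D3(BJ)/def2-SVP, the 2-furyl member to one of 3.3 kcal/mol: the two lie 0.8 kcal/mol apart, too close to call. At ωB97M-V/def2-TZVP, the 3-fluorophenyl member has a barrier of 8.3 kcal/mol and the 2-furyl member one of 7.0 kcal/mol; the gap is 1.3 kcal/mol, and the lower barrier is the 2-furyl member's. Set against B3LYP-D3(BJ)/def2-SVP, ωB97M-V/def2-TZVP moves the 3-fluorophenyl member's barrier by +4.2 kcal/mol and the 2-furyl member's by +3.7 kcal/mol; taken as the 2-furyl member's barrier less the 3-fluorophenyl member's, the gap is -0.8 kcal/mol at B3LYP-D3(BJ)/def2-SVP and -1.3 kcal/mol at ωB97M-V/def2-TZVP, a move of 0.5 kcal/mol. Among 182 counted pairs that 134 reactions of the class form, a single barrier moves by a median of 4.0 kcal/mol, the gap of a pair by a median of 0.5 kcal/mol, signs left aside; eight of ten gaps stay within 0.9 kcal/mol; of the 117 pairs with a called gap at B3LYP-D3(BJ)/def2-SVP the order is the same at ωB97M-V/def2-TZVP for 112, the other way round for none and too close to call for 5; this pair is among those counted. As for a further pair of this class, the estimate of the gap at ωB97M-V/def2-TZVP is the gap at B3LYP-D3(BJ)/def2-SVP, to within 0.9 kcal/mol in eight cases of ten; a single barrier is another matter: its median move, 4.0 kcal/mol, is at least twice the gap's, 0.5 kcal/mol; the 0.9 kcal/mol comes from the spread of the gaps' moves and says nothing of the error of either level. The gap of this pair moves by 0.5 kcal/mol, which lies within the 0.9 kcal/mol that covers eight cases of ten; and an order that cannot be called at B3LYP-D3(BJ)/def2-SVP is called at ωB97M-V/def2-TZVP: the lower barrier is the 2-furyl member's.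

How often such an estimate holds was counted on some computed cases of the class; for further cases it may hold less often.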